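`C[SiH2:9][CH2:7]/[CH:1]=[CH:3]/c1ccc(F)cc1>>C[SiH2:9][C@H:3](c1ccc(F)cc1)[CH:1]=[CH2:7]`

`C[SiH2:9][CH2:7]/[CH:1]=[CH:3]/Br>>C[SiH2:9][C@H:3](Br)[CH:1]=[CH2:7]`

Each of the two reactions drawn here, read from left to right, is a 1,3-silyl shift of an allylsilane.

What stays the same in both reactions is the reacting frame: the silicon Si9 carries one methyl group and two hydrogens and is bound to the methylene carbon C7; C7 is bound to C1, and C1 is joined to C3 by a trans double bond. In the 4-fluorophenyl member, C3 carries a benzene ring with fluorine para to the point of attachment. In the bromo member, C3 carries a bromine atom. That is the one group changed from one member to the other, and it sits directly on C3, an atom that gains a bond to silicon.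

The bond changes are shared by both members. Si9-C3 forms and Si9-C7 breaks, so the silicon ends on the other terminal carbon of the three-carbon chain. C7-C1 rises to a double bond and C1-C3 drops to a single bond. Each product is an isomer of its reactant. C7 ends as the terminal methylene of a vinyl group, and C3 holds four different substituents: silicon, hydrogen, that vinyl group and the changed group. Each product is drawn as a single configuration at this stereocentre.

At 1.0 kcal/mol or less a gap counts as too close to call; the two barriers have the same kind of zero: the reactant at its lowest located minimum; no structure is optimised anew in the solvent model: the geometries are the gas-phase ones; all barriers here are electronic energies from one level, B3LYP-D3(BJ)/def2-SVP.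

In the gas phase, the 4-fluorophenyl member has a barrier of 47.9 kcal/mol and the bromo member one of 52.6 kcal/mol; the 4-fluorophenyl member's is the lower by 4.7 kcal/mol.

In a conductor-like polarizable continuum model of toluene one finds a barrier of 47.3 kcal/mol for the 4-fluorophenyl member and of 52.1 kcal/mol for the bromo member: the 4-fluorophenyl member has the lower barrier, by 4.8 kcal/mol.

From the gas phase to the conductor-like model of toluene the 4-fluorophenyl member's barrier moves by -0.6 kcal/mol and the bromo member's by -0.5 kcal/mol; the gap, the bromo member's barrier less the 4-fluorophenyl member's, goes from +4.7 kcal/mol to +4.8 kcal/mol: a move of 0.1 kcal/mol.

For the 257 pairs counted in this class, which 198 reactions make up, 0.6 kcal/mol is the median size of a barrier's move and 0.2 kcal/mol that of a gap's; eight of ten gaps move by 0.5 kcal/mol or less; 166 of the pairs have a gap that is called in the gas phase: in the conductor-like model of toluene the order is kept in 162 of these, turned round in none and too close to call in 4; this pair is among those counted.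

For a further pair of this class, what the gap is in the gas phase serves as the estimate in the conductor-like model of toluene, and eight of ten stay within 0.5 kcal/mol of that; a barrier by itself moves by 0.6 kcal/mol in the median, at least twice as far as a gap (0.2 kcal/mol); how true the continuum model is lies outside these numbers.

This pair's gap moves by 0.1 kcal/mol, within the allowance of 0.5 kcal/mol; the 4-fluorophenyl member has the lower barrier in the gas phase and in the conductor-like model of toluene alike: the order holds.

How often such an estimate holds was counted on some computed cases of the class; for further cases it may hold less often.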